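`F[C:1]F.C[C:5]1=[CH:4]CCC1=O`

Two bonds have to be made in this step, C1-C5 and C1-C4: `F[C:1]F.C[C:5]1=[CH:4]CCC1=O>>C[C@:5]12C(=O)CC[C@H:4]1[C:1]2(F)F`. Both new bonds start from C1, which in `F[C:1]F` is bonded only to its two fluorines. The second partner, `C[C:5]1=[CH:4]CCC1=O`, is a five-membered ring with a ketone group and a methyl group. In it C5 carries the methyl group and is bonded to the carbonyl carbon, while C4 carries one hydrogen. C5 has no hydrogen and C4 has one, so C1-C5 and C1-C4 are two different bonds. C5-C4 is drawn double on the left and single on the right: it drops to a single bond, and no bond is drawn as broken outright. The carbonyl carbon and the ketone oxygen take part in neither new bond. In `C[C@:5]12C(=O)CC[C@H:4]1[C:1]2(F)F`, C1 keeps both fluorines and is bonded to C4 and to C5, and both of these are drawn as stereocentres. The drawing gives only the two ends of the step; what lies between them is for the calculation to tell.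

The step drawn here, read from left to right, is an addition of a singlet carbene to an alkene (cyclopropanation).

For everything that follows, the level is B3LYP-D3(BJ)/def2-SVP in the gas phase, the energies are given in electronic energy and a barrier is counted from the complex of the two partners, unless something else is named. Likewise, the bond orders are of Wiberg's kind, in the IAO basis.

The bonds to watch all meet at C1. Take C1 and its distances to C5 and C4: at 1% of the stretch of the path in which the bonds change, the electronic energy at B3LYP-D3(BJ)/def2-SVP in the gas phase is 1.2 kcal/mol above the complex of the two partners, with C1-C5 at 2.91 Å (bond order 0.07), C1-C4 at 2.58 Å (0.09).

Where along the path does the transition state lie? The transition state is reached at 36% of the stretch of the path in which the bonds change. For C1 with its two partners C5 and C4, at 36% of the stretch of the path in which the bonds change, the electronic energy at B3LYP-D3(BJ)/def2-SVP in the gas phase is 4.9 kcal/mol above the complex of the two partners, with C1-C5 at 2.56 Å (bond order 0.27), C1-C4 at 2.00 Å (0.42). The climb to this transition state comes out as a 4.9 kcal/mol barrier in electronic energy above the complex of the two partners at B3LYP-D3(BJ)/def2-SVP in the gas phase. Beside it stands an 11.1 kcal/mol barrier in electronic energy above the complex of the two partners at ωB97M-V/def2-TZVP//B3LYP-D3(BJ)/def2-SVP in the gas phase.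

How far have the bond changes come at the transition state? Judged by how far the bond changes have come at the transition state, 35% on average (under 40% early, over 60% late), the transition state is early; the per cent of the stretch says where it lies on the way, which is another measure.

Do C1-C4 and C1-C5 change together or one after the other? Along the path C1-C4 changes before C1-C5. In figures, C1-C4 has made half of its change by 40% of the stretch of the path in which the bonds change, and C1-C5 has made half of its change by 58% of that stretch. The path runs in one stage.

At 36% of the stretch of the path in which the bonds change, the path is not yet at its end: the energy there lies 50.1 kcal/mol above the minimum at the product end of the path. For the whole step, the calculation gives a reaction energy of -45.2 kcal/mol in electronic energy between the minima at the two ends of the path at B3LYP-D3(BJ)/def2-SVP in the gas phase.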